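How far does the barrier of this step shift between the two kinds of calculation, and what do I allow for on a next step of its class?

Let us take the groups around the reacting atoms from the step as drawn: `C/[N:3]=[C:1](\C)[O:7][C:8](=O)c1cc(F)cc(F)c1>>C[N:3]([C:1](C)=[O:7])[C:8](=O)c1cc(F)cc(F)c1`. The step drawn here, read from left to right, is a Mumm rearrangement.

The left side is a single molecule, and its one ring is the benzene ring. C1 carries a methyl group, a double bond to N3 and a single bond to O7. N3 carries a methyl group of its own beside that double bond. O7 bridges C1 and C8. C8 is a carbonyl carbon: beside O7 it bears a doubly bonded oxygen and the benzene ring. That ring has two fluorine atoms, both meta to the ring carbon that holds C8. Along the drawn bonds, the atoms N3, C1, O7 and C8 make up a chain, with N3 and C8 at its two ends.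

Now read across the arrow. N3-C8 forms and O7-C8 breaks, so C8 ends up on nitrogen, taking its carbonyl oxygen and its fluorinated ring with it. C1-O7 rises to a double bond, and C1-N3 drops to a single bond. Both methyl groups and both fluorine atoms keep the attachments they have on the left, and no hydrogen changes place. The product is an imide: N3 now bears three carbon groups, namely its methyl group, the acetyl group built on C1 and the aroyl group built on C8, and O7 is now a carbonyl oxygen on C1.

Geometries from B3LYP-D3(BJ)/def2-SVP; on them electronic energies in the gas phase, barriers from the reactant at its lowest located minimum. The barrier of this step: 21.7 kcal/mol at B3LYP/def2-SVP; 20.6 kcal/mol at B3LYP-D3(BJ)/def2-SVP; the move, -1.1 kcal/mol. The 110 steps of its class computed alike show -1.0 kcal/mol in the median for that change, eight of ten between -2.0 kcal/mol and +0.3 kcal/mol: this step lies inside that span. A next step of this class computed alike: its barrier at B3LYP/def2-SVP plus the class's median, give or take 1.3 kcal/mol, is what to expect at B3LYP-D3(BJ)/def2-SVP: it held in eight of ten or more of these steps. This step's own sum, 20.7 kcal/mol, misses its barrier at B3LYP-D3(BJ)/def2-SVP by 0.1 kcal/mol: within the allowance; with nothing added the two barriers lie 1.1 kcal/mol apart; this step is itself among the 110 steps counted.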